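`CC(C)O[C:6](=[CH2:8])[CH2:5][O:1][S@@:9](C)=O`

You have one bond to make, C8-S9, and one to break, C5-O1, in this reaction: `CC(C)O[C:6](=[CH2:8])[CH2:5][O:1][S@@:9](C)=O>>CC(C)O[C:6]([CH2:8][S@:9](C)(=O)=[O:1])=[CH2:5]`. The step drawn here, read from left to right, is a [2,3] rearrangement of an allyl sulfinate to an allyl sulfone. What does the left side hold? The reactant is a sulfinate ester: O1 links the methylene carbon C5 to S9, and S9 also bears a methyl group and a doubly bonded oxygen. What lies at the carbon end of the chain? C5 is joined to C6, C6 bears an isopropoxy group, and a double bond runs from C6 to the terminal methylene carbon C8. Which atoms take part in the reacting ring? At the saddle point the reacting atoms form a ring of five atoms: C5, C6, C8, S9 and O1. And the right side? The product is a sulfone. O1-S9 rises to a double bond, and S9 now bears C8, its methyl group and two doubly bonded oxygens. C8-C6 drops to a single bond, C6-C5 rises to a double bond, and C5 is now the terminal methylene carbon. Electronic energies in the gas phase, barriers from the reactant at its lowest located minimum; both levels on geometries from B3LYP-D3(BJ)/def2-SVP. The barrier of this step: 41.0 kcal/mol at B3LYP/def2-SVP; 39.5 kcal/mol at B3LYP-D3(BJ)/def2-SVP; the move, -1.5 kcal/mol. The class's own record, 38 steps computed alike: a median move of -1.1 kcal/mol, eight of ten from -2.2 kcal/mol to -0.3 kcal/mol: this step lies inside that span. Take the barrier at B3LYP/def2-SVP of a next step computed alike and add the median of its class; the barrier at B3LYP-D3(BJ)/def2-SVP should lie within 1.1 kcal/mol of that: it held in eight of ten or more of these steps. Left as it stands, this step's 41.0 kcal/mol at B3LYP/def2-SVP lies 1.5 kcal/mol from its barrier at B3LYP-D3(BJ)/def2-SVP; with the median added the sum reads 39.9 kcal/mol and misses by 0.4 kcal/mol: within the allowance. This step does not belong to the 38 steps counted.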